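`o1[cH:2][cH:8][cH:5][cH:3]1.C[C:6]([N+](=O)[O-])=[CH2:7]`

Look at the ring of six reacting atoms at the saddle point: C2, C8, C5 and C3 from the furan `[cH:5]1[cH:8][cH:2]o[cH:3]1`, C6 and C7 from the nitroalkene `[CH2:7]=[C:6](C)[N+](=O)[O-]`. You can read the changes off the drawn structures. Two new bonds, C2-C7 and C3-C6, join the partners. C2-C8 drops to a single bond, C5-C3 drops to a single bond, and C7-C6 drops to a single bond. C8-C5 rises to a double bond. What do you get? The oxygen-bridged bicycle `C[C@@:6]1([N+](=O)[O-])[CH2:7][C@@H:2]2[CH:8]=[CH:5][C@H:3]1O2`, with the methyl and the nitro group both on C6. The approach in this calculation is the endo one.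

The saddle point and the minima on both sides were optimised at B3LYP-D3(BJ)/def2-SVP; each other level is a single point on those structures. Before any energy, note the convention: energies are given in electronic energy at B3LYP-D3(BJ)/def2-SVP in the gas phase, unless something else is named, and a barrier is counted from the separated molecules.

Now the questions. What does a change of level do to the height of this saddle point? And what does the dispersion term contribute?

Take the dispersion term at once: at B3LYP-D3(BJ)/def2-SVP, in electronic energy, the D3(BJ) dispersion term lowers the barrier, counted from the separated molecules, by 8.7 kcal/mol.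

Next, the shifts away from the level of the geometries, one level after another. With the dispersion-free variant in the other basis set, in electronic energy in the gas phase, the change from B3LYP-D3(BJ)/def2-SVP to B3LYP/6-31G(d)//B3LYP-D3(BJ)/def2-SVP raises the barrier, counted from the separated molecules, by 7.4 kcal/mol. Keep the dispersion term and exchange the basis set alone, and in electronic energy in the gas phase, the change from B3LYP-D3(BJ)/def2-SVP to B3LYP-D3(BJ)/6-31G(d)//B3LYP-D3(BJ)/def2-SVP lowers the barrier, counted from the separated molecules, by 1.3 kcal/mol. What about the third level on our list? There, in electronic energy in the gas phase, the change from B3LYP-D3(BJ)/def2-SVP to PBE0-D3(BJ)/def2-TZVP//B3LYP-D3(BJ)/def2-SVP moves the barrier, counted from the separated molecules, by 0.3 kcal/mol, which counts as about the same. For the fourth, in electronic energy in the gas phase, the change from B3LYP-D3(BJ)/def2-SVP to ωB97X-D/6-311+G(d,p)//B3LYP-D3(BJ)/def2-SVP raises the barrier, counted from the separated molecules, by 3.9 kcal/mol.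

Only now the heights themselves. As the calculation has it, the barrier in electronic energy above the separated molecules in the gas phase, always with the saddle point and the minima on both sides as optimised at B3LYP-D3(BJ)/def2-SVP, comes to 13.0 kcal/mol at B3LYP-D3(BJ)/def2-SVP, 20.3 kcal/mol at B3LYP/6-31G(d), 21.6 kcal/mol at B3LYP/def2-SVP, 11.7 kcal/mol at B3LYP-D3(BJ)/6-31G(d), 12.7 kcal/mol at PBE0-D3(BJ)/def2-TZVP and 16.8 kcal/mol at ωB97X-D/6-311+G(d,p).

You will also ask where the product lies. The geometries' own level yields a reaction energy in electronic energy between the separate, relaxed molecules of the two sides at B3LYP-D3(BJ)/def2-SVP in the gas phase that comes to -11.2 kcal/mol. The dispersion-free single point has a reaction energy in electronic energy between the separate, relaxed molecules of the two sides at B3LYP/6-31G(d)//B3LYP-D3(BJ)/def2-SVP in the gas phase that comes to -4.6 kcal/mol. With the dispersion term back in place you find a reaction energy in electronic energy between the separate, relaxed molecules of the two sides at B3LYP-D3(BJ)/6-31G(d)//B3LYP-D3(BJ)/def2-SVP in the gas phase that comes to -13.1 kcal/mol. Then comes a reaction energy in electronic energy between the separate, relaxed molecules of the two sides at PBE0-D3(BJ)/def2-TZVP//B3LYP-D3(BJ)/def2-SVP in the gas phase that comes to -16.3 kcal/mol. The list closes with a reaction energy in electronic energy between the separate, relaxed molecules of the two sides at ωB97X-D/6-311+G(d,p)//B3LYP-D3(BJ)/def2-SVP in the gas phase that comes to -15.6 kcal/mol.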